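The bonds you have to watch in `COc1ccc([N+:4](=[CH2:5])[CH-:1]/[CH:3]=[CH:2]\[CH3:10])cc1>>COc1ccc([N:4]([CH3:5])/[CH:1]=[CH:3]\[CH:2]=[CH2:10])cc1` are H10-C5, which forms, and H10-C10, which breaks. The step drawn here, read from left to right, is a [1,6] shift of hydrogen from a methyl group, cis to the dipole on the far carbon of the vinyl group, to the methylene end of a vinyl azomethine ylide, giving an N-methyl-1-aminodiene. Now read the drawing with me, atom by atom. C10 is the methyl carbon, and it sits on C2. C2 is double-bonded to C3, C3 is joined to C1, and C1 is joined to N4. N4 also bears the methylene carbon C5 and an aryl ring with a methoxy group para to the nitrogen. The drawing puts a formal positive charge on N4 and a formal negative charge on C1.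

What else has to change in the same step? Follow the chain: C10-C2 rises to a double bond, C2-C3 drops to a single bond, C3-C1 rises to a double bond, and N4-C5 drops to a single bond. The product carries no formal charges, and C5 is now the methyl carbon on N4. So you have one hydrogen passing from C10 to C5, the two carbons at the far ends of the chain.

Where does H10 sit at each end? The two minima have an H10-C10 distance of 1.12 Å at the reactant end of the path and an H10-C5 distance of 1.10 Å at the product end of the path. And in between? The saddle point, with a single imaginary frequency of 810i cm-1, has lengths of 1.55 Å for H10-C5 and 1.26 Å for H10-C10 at the transition state. Which bond carries the motion of that mode? H10-C5 makes up 63% of the stretching of the two forming and breaking bonds in the imaginary mode, and H10-C10 makes up 37% of the stretching of the two forming and breaking bonds in the imaginary mode.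

Lengths of two different bonds are hard to set against each other, so turn to bond orders. The bond orders are of Wiberg's kind, in the IAO basis and the charges are IAO charges, at B3LYP-D3(BJ)/def2-SVP. Which of the two has travelled further along its own change? At the saddle point you find H10-C5 with a bond order of 0.32 at the transition state and H10-C10 with a bond order of 0.61. H10-C5 stands at 30% of its change in bond order, and H10-C10 stands at 31% of its change in bond order. H10-C10 and H10-C5 are about equally far along at the transition state, with a synchronicity of 0.97 at the transition state. And where between reactant and product does that place the saddle point? This is an early transition state, and the path runs in one stage.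

Does the travelling hydrogen change its charge on the way to the saddle point? You can compare H10 with a charge of 0.13 e at the reactant end of the path and H10 with a charge of 0.13 e at the transition state.

Now the energy, and you need the convention for it: unless something else is named, barriers are counted from the minimum at the reactant end of the path and given in electronic energy, in the gas phase, at ωB97M-V/def2-TZVP//B3LYP-D3(BJ)/def2-SVP. How high is the climb? The calculation gives a barrier of 5.3 kcal/mol at ωB97M-V/def2-TZVP//B3LYP-D3(BJ)/def2-SVP in the gas phase, in electronic energy, above the minimum at the reactant end of the path. What does a continuum medium do to the barrier? In the computed structures, the barrier, counted from the reactant at its lowest located minimum, moves by 0.0 kcal/mol on the way from the gas phase into the SMD (solvation model based on density) continuum model of acetonitrile, at B3LYP-D3(BJ)/def2-SVP, in electronic energy: the two values count as about the same. And where does the step end? The computed path closes with a -27.8 kcal/mol reaction energy at ωB97M-V/def2-TZVP//B3LYP-D3(BJ)/def2-SVP in the gas phase, in electronic energy, between the minima at the two ends of the path.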